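`Br[c:8]1o[cH:9][cH:3][cH:1]1.c1cc(C[CH:2]=[O:5])co1`

Ring first: at the exo transition state the reacting atoms form a ring of six, running C9, C3, C1, C8, O5, C2 and back to C9. The step as drawn: `Br[c:8]1o[cH:9][cH:3][cH:1]1.c1cc(C[CH:2]=[O:5])co1>>Br[C@:8]12O[C@H:9]([CH:3]=[CH:1]1)[C@@H:2](Cc1ccoc1)[O:5]2`.

The step drawn here, read from left to right, is a hetero-Diels-Alder reaction of a diene with a heterodienophile.

Reading the two sides, C8 carries the bromine and C9 is the other carbon next to the furan oxygen. C2 and O5 are the carbon and oxygen of the aldehyde. Two bonds form: C9-C2 and C8-O5. C3-C1 rises to a double bond, while C9-C3, C1-C8 and C2-O5 each drop to a single bond. The furan oxygen stays bonded to C8 and C9 and ends up as a bridge. C8 then holds bromine and two oxygens. The second furan ring, on the aldehyde's side chain, stays as drawn.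

Two molecules go in and one saddle point sits between them. How high is it? And when someone says "the barrier", which number do they mean? Start from the bare energy: what follows is electronic energy at ωB97M-V/def2-TZVP on geometries from B3LYP-D3(BJ)/def2-SVP in the gas phase, with each barrier counted from the separated molecules, wherever nothing else is named. The calculation places the saddle point at a 24.8 kcal/mol barrier above the separated molecules, in electronic energy at ωB97M-V/def2-TZVP//B3LYP-D3(BJ)/def2-SVP in the gas phase.

Now walk through the kinds of energy for this same structure. Zero-point energy comes in with a 26.4 kcal/mol barrier above the separated molecules, in electronic energy with zero-point energy at ωB97M-V/def2-TZVP//B3LYP-D3(BJ)/def2-SVP in the gas phase. Enthalpy is the next stop, with a 25.6 kcal/mol barrier above the separated molecules, in enthalpy at ωB97M-V/def2-TZVP//B3LYP-D3(BJ)/def2-SVP in the gas phase. Harmonic free energy brings a 40.2 kcal/mol barrier above the separated molecules, in free energy (harmonic, 1 atm) at ωB97M-V/def2-TZVP//B3LYP-D3(BJ)/def2-SVP in the gas phase.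

Note for later: the treatment of low modes after Grimme gives each vibration an entropy between that of a harmonic oscillator and that of a free rotor, closer to the rotor the softer the vibration, and leaves zero-point energy and enthalpy harmonic. That treatment yields a 41.0 kcal/mol barrier above the separated molecules, in free energy (low modes after Grimme, 1 atm) at ωB97M-V/def2-TZVP//B3LYP-D3(BJ)/def2-SVP in the gas phase.

The standard state is the remaining choice. The molar one, with harmonic modes, brings a 38.3 kcal/mol barrier above the separated molecules, in free energy (harmonic, 1 M) at ωB97M-V/def2-TZVP//B3LYP-D3(BJ)/def2-SVP in the gas phase. Grimme's low modes on that same standard state yield a 39.1 kcal/mol barrier above the separated molecules, in free energy (low modes after Grimme, 1 M) at ωB97M-V/def2-TZVP//B3LYP-D3(BJ)/def2-SVP in the gas phase.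

Where does the step lead?

The step has a reaction energy that comes to 5.7 kcal/mol between the minima at the two ends of the path, in electronic energy at ωB97M-V/def2-TZVP//B3LYP-D3(BJ)/def2-SVP in the gas phase.

The path shows a reaction energy that comes to 11.9 kcal/mol between the minima at the two ends of the path, in electronic energy at B3LYP-D3(BJ)/def2-SVP in the gas phase.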